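Start with the ring in which the bonds change, and with what has to be known about it: which atoms stand in it? At the saddle point of `FC(F)(F)/[CH:4]=[CH:7]/[CH:6]=[CH2:8].Brc1ccc(C[CH:2]=[O:9])cc1>>FC(F)(F)[C@H:4]1[CH:7]=[CH:6][CH2:8][O:9][C@H:2]1Cc1ccc(Br)cc1` the reacting atoms form a ring of six atoms: C4, C7, C6, C8, O9 and C2.

As drawn, from left to right, this step is a hetero-Diels-Alder reaction of a diene with a heterodienophile.

What do the drawn structures demand of that ring? C4-C2 forms and C8-O9 forms. C7-C6 rises to a double bond. C4-C7 drops to a single bond, C6-C8 drops to a single bond, and C2-O9 drops to a single bond. C4 carries the trifluoromethyl group, and C2 carries the methylene link to the bromophenyl ring.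

A sceptic asks next where the geometries come from. The saddle point and the minima on both sides were optimised at B3LYP-D3(BJ)/def2-SVP, and every other level here is a single point on those geometries. That leaves two open questions about the barrier. How far does the number differ from one level to another, and in which direction? How high does it stand at each level? A number needs its convention before it can answer anything. Energies are given in electronic energy at B3LYP-D3(BJ)/def2-SVP in the gas phase and a barrier is counted from the separated molecules, unless something else is named.

Take the shifts one level at a time. With the same basis set, from B3LYP-D3(BJ)/def2-SVP to B3LYP/def2-SVP//B3LYP-D3(BJ)/def2-SVP the barrier, counted from the separated molecules, rises by 13.2 kcal/mol; both barriers are in electronic energy in the gas phase. With a different basis set, from B3LYP-D3(BJ)/def2-SVP to B3LYP-D3(BJ)/def2-TZVP//B3LYP-D3(BJ)/def2-SVP the barrier, counted from the separated molecules, rises by 6.4 kcal/mol; both barriers are in electronic energy in the gas phase. With the basis set kept and another functional in its place, from B3LYP-D3(BJ)/def2-SVP to PBE0-D3(BJ)/def2-SVP//B3LYP-D3(BJ)/def2-SVP the barrier, counted from the separated molecules, falls by 1.4 kcal/mol; both barriers are in electronic energy in the gas phase. With functional and basis set both changed, from B3LYP-D3(BJ)/def2-SVP to ωB97M-V/def2-TZVP//B3LYP-D3(BJ)/def2-SVP the barrier, counted from the separated molecules, rises by 7.4 kcal/mol; both barriers are in electronic energy in the gas phase. For the last level, from B3LYP-D3(BJ)/def2-SVP to ωB97X-D/def2-TZVP//B3LYP-D3(BJ)/def2-SVP the barrier, counted from the separated molecules, rises by 9.2 kcal/mol; both barriers are in electronic energy in the gas phase.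

Now the barriers themselves, in the same order. On the geometries optimised at B3LYP-D3(BJ)/def2-SVP, the saddle point's and those of the minima on both sides, the barrier in electronic energy above the separated molecules in the gas phase comes to 14.8 kcal/mol at B3LYP-D3(BJ)/def2-SVP, 28.0 kcal/mol at B3LYP/def2-SVP, 21.2 kcal/mol at B3LYP-D3(BJ)/def2-TZVP, 13.4 kcal/mol at PBE0-D3(BJ)/def2-SVP, 22.2 kcal/mol at ωB97M-V/def2-TZVP and 24.0 kcal/mol at ωB97X-D/def2-TZVP.

What lies between the two sides of the step, level by level? The geometry's own level brings a reaction energy that comes to -26.7 kcal/mol between the separate, relaxed molecules of the two sides, in electronic energy at B3LYP-D3(BJ)/def2-SVP in the gas phase. Next comes a reaction energy that comes to -17.2 kcal/mol between the separate, relaxed molecules of the two sides, in electronic energy at B3LYP/def2-SVP//B3LYP-D3(BJ)/def2-SVP in the gas phase. Then comes a reaction energy that comes to -18.1 kcal/mol between the separate, relaxed molecules of the two sides, in electronic energy at B3LYP-D3(BJ)/def2-TZVP//B3LYP-D3(BJ)/def2-SVP in the gas phase. After that the calculation has a reaction energy that comes to -35.0 kcal/mol between the separate, relaxed molecules of the two sides, in electronic energy at PBE0-D3(BJ)/def2-SVP//B3LYP-D3(BJ)/def2-SVP in the gas phase. The step then shows a reaction energy that comes to -27.0 kcal/mol between the separate, relaxed molecules of the two sides, in electronic energy at ωB97M-V/def2-TZVP//B3LYP-D3(BJ)/def2-SVP in the gas phase. The last level assigns it a reaction energy that comes to -25.1 kcal/mol between the separate, relaxed molecules of the two sides, in electronic energy at ωB97X-D/def2-TZVP//B3LYP-D3(BJ)/def2-SVP in the gas phase.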